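Notes on this pair. The 2-chlorophenyl member: `FC(F)(F)[C:3]1=[C:5](C(F)(F)F)[C@:1]2(c3ccccc3Cl)O[C@H:4]1[CH:8]=[CH:6]2>>FC(F)(F)[C:3]#[C:5]C(F)(F)F.Clc1ccccc1-[c:1]1o[cH:4][cH:8][cH:6]1` The hydrogen member: `FC(F)(F)[C:3]1=[C:5](C(F)(F)F)[C@@H:1]2O[C@H:4]1[CH:8]=[CH:6]2>>FC(F)(F)[C:3]#[C:5]C(F)(F)F.o1[cH:1][cH:6][cH:8][cH:4]1`

Each of the two reactions drawn here, read from left to right, is a retro-Diels-Alder loss of an alkyne from a 7-oxanorbornadiene to a furan.

Same in both: the bicyclic skeleton and every reacting atom. C1 and C4 are the two bridgehead carbons, and an oxygen bridge links them. One two-carbon bridge is C3 and C5, double-bonded to each other, each with a trifluoromethyl group; C3 is attached to C4, and C5 to C1. The other two-carbon bridge is C6 and C8, also double-bonded, with C6 on C1 and C8 on C4.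

Two bonds break, C1-C5 and C4-C3, and no new bond forms between separate atoms. C3-C5 becomes a triple bond. C1-C6 rises to a double bond, C8-C4 rises to a double bond, and C6-C8 drops to a single bond. The oxygen stays on C1 and C4, so a five-membered ring remains: C1, C6, C8, C4 and the oxygen. Both reactions give the same alkyne, with a trifluoromethyl group on each of C3 and C5.

The one change is the group on C1. The hydrogen member has a hydrogen there. The 2-chlorophenyl member has a benzene ring bonded to C1, with chlorine on the ring carbon next to the point of attachment. This group sits directly on a reacting atom: C1-C5 breaks at C1. The hydrogen member gives unsubstituted furan, and the 2-chlorophenyl member gives a furan with that group on C1, next to the ring oxygen.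

Each structure is optimised at B3LYP-D3(BJ)/def2-SVP, and the harmonic frequencies are computed on it at the same level; the numbers compared are barriers at B3LYP-D3(BJ)/def2-SVP in the gas phase; both members' barriers are counted from the reactant at its lowest located minimum; which barrier is the lower is said only for gaps over 1.0 kcal/mol; for the free energies every molecule counts as an ideal gas at 1 atm and 298.15 K.

The 2-chlorophenyl member's barrier stands at 30.8 kcal/mol and the hydrogen member's at 32.3 kcal/mol in electronic energy, a gap of 1.5 kcal/mol with the 2-chlorophenyl member as the lower.

In free energy the calculation gives 27.7 kcal/mol for the 2-chlorophenyl member and 29.6 kcal/mol for the hydrogen member: the two lie 1.9 kcal/mol apart, and the 2-chlorophenyl member has the lower barrier.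

From electronic energy to free energy the 2-chlorophenyl member's barrier moves by -3.1 kcal/mol and the hydrogen member's by -2.7 kcal/mol; the gap between the two, counted as the hydrogen member's barrier less the 2-chlorophenyl member's, changes from +1.5 kcal/mol to +1.9 kcal/mol, by 0.4 kcal/mol.

With 202 pairs of 157 reactions of this class counted, barriers move by 3.7 kcal/mol in the median, gaps by 0.2 kcal/mol, each taken without its sign; in eight of ten pairs the gap moves by 0.5 kcal/mol at most; the order that is called in electronic energy, in 95 pairs, stands in free energy in 82, is turned round in none and is too close to call in 13; this pair is among those counted.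

When a further pair of the class is taken up, the gap in free energy is estimated as the gap in electronic energy, plus or minus 0.5 kcal/mol in eight cases of ten; the barriers themselves move at least twice as far: 3.7 kcal/mol in the median against 0.2 kcal/mol; what is counted is what the change of the kind of energy does to a pair's gap, not the error of the harmonic treatment.

This pair's own move of the gap, 0.4 kcal/mol, lies within the 0.5 kcal/mol that covers eight cases of ten; the 2-chlorophenyl member has the lower barrier in electronic energy and in free energy alike: the order holds.

How often such an estimate holds was counted on some computed cases of the class; for further cases it may hold less often.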